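How high is the wall between a chlorine on this five-membered ring and a pyrazolide nitrogen? The step as drawn is `[c:2]1(cnc(n1C)CN(c1ccc(c(c1)OC)OC)C)[Cl:8].c1[n-:4]ncc1>>[c:2]1(-[n:4]2cccn2)n(C)c(nc1)CN(C)c1ccc(c(c1)OC)OC.[Cl-:8]`. The step is an attack of an anion at an aromatic carbon that bears a halogen. The reacting carbon, C2, belongs to a five-membered ring with two nitrogens. It carries Cl8, and its ring neighbours are the nitrogen bearing a methyl group and a carbon bearing hydrogen. The ring carbon between the two nitrogens holds a methylene, linked to an amine nitrogen with a methyl group and a dimethoxyphenyl ring. The other reactant brings N4, the negatively charged nitrogen of the pyrazolide, with a second nitrogen next to it. Two bonds change: C2-N4 forms and C2-Cl8 breaks.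

The optimised reactant has a C2-Cl8 separation of 1.72 Å at the path's reactant end. How close are N4 and C2 at the transition state, and how long is C2-Cl8 there? The computed saddle point shows a C2-N4 separation of 1.86 Å and C2-Cl8 at 1.87 Å at the transition state. In what comes next, Wiberg bond orders and charges stem from GFN2-xTB. How much of each bond is present in that structure? The computation shows C2-N4 with a bond order of 0.46 at the transition state and C2-Cl8 with a bond order of 0.77. Which partner supplies the electrons? The pyrazolide has given up charge at the transition state, and the substrate has taken up charge at the saddle point.

Now for the height of the wall. A neural network potential named OrbMol v2 gave both geometries and energies. For all that comes now, barriers start from the isolated molecules, as gas-phase free energy (298 K and 1 atm, Grimme's treatment of low modes), if nothing else is said. The computed climb for this step is a barrier of 20.3 kcal/mol. The path started from a single initial conformer.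

Where does the step finish? The product has C2-N4 measuring 1.40 Å at the path's end. For the step as a whole, the calculation arrives at a -30.0 kcal/mol reaction energy between the isolated, relaxed molecules of the two sides. The potential approximates ωB97M-V with def2-TZVPD. The energy of the saddle point was lowered by three tenths of a kcal/mol, to agree with DFT on similar steps.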